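The ring of atoms in which the bonds change has five members at the saddle point of this reaction: `COC(=O)[C:7]#[N+:1][N-:3]C.[CH2:6]=[O:2]>>COC(=O)[C:7]1=[N:1][N:3](C)[CH2:6][O:2]1`. The step drawn here, read from left to right, is a 1,3-dipolar cycloaddition of a nitrile imine to a carbonyl group. The nitrile imine supplies three of these atoms as an open chain: C7, N1 and N3. C7 stands at one end of the chain, carries a methyl ester group and is drawn with a triple bond to N1. N1 stands in the middle, has C7 and N3 as its two neighbours and bears the formal positive charge. N3 stands at the other end, bears the formal negative charge and carries a methyl group. Formaldehyde supplies the remaining two atoms, C6 and O2, joined by a double bond. C6 carries two hydrogens, and O2 has no further substituent. The ester group and the methyl group on N3 stand outside the ring of reacting atoms, and the bonds that tie them to it are the same on both sides of the arrow.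

The two ends of the chain meet the two ends of the carbonyl group. Two bonds form in the same step: C7-O2 joins the carbon bearing the ester group to the carbonyl oxygen, and N3-C6 joins the nitrogen bearing the methyl group to the carbonyl carbon. C7-N1 drops to a double bond, and O2-C6 drops to a single bond. N3-N1 is drawn as a single bond on both sides of the arrow. The drawn product is a neutral five-membered ring holding two nitrogens and one oxygen; the formal charges on N1 and N3 are gone, C7 now bears the ester group on its double bond to N1, and C6 is a methylene group between N3 and O2.

B3LYP-D3(BJ)/def2-SVP for energies, geometries and harmonic frequencies alike, ideal gases at 298.15 K and 1 atm each; in this class two molecules meet at the saddle point, and barriers count from the separated molecules. From electronic to Gibbs free energy a barrier adds three changes: zero-point energy, thermal enthalpy, and entropy times minus the temperature. This reaction's barrier: 2.1 kcal/mol in electronic energy, 14.9 kcal/mol in free energy; the correction is +12.8 kcal/mol. By itself the entropy term is +11.9 kcal/mol: two molecules that moved freely are one unit at the saddle point, and that motion is now vibration. In the 39 reactions counted for this class the median correction is +13.7 kcal/mol, four in five from +12.8 kcal/mol to +14.8 kcal/mol; here it lies at the lower end of that range. For a further reaction of the class: its electronic barrier plus 13.7 kcal/mol, margin 1.1 kcal/mol: enough in at least four of five counted reactions. Here: 15.8 kcal/mol by the sum, 14.9 kcal/mol by the calculation: 0.9 kcal/mol apart, inside the margin.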